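What sits on the reacting atoms? In the reactant `C[N:9]([C:1]#N)[N:3]=[O:7]` the amino nitrogen N9 bears three groups: a methyl group, the cyano carbon C1 and the nitroso nitrogen N3. N3 in turn is doubly bonded to O7. C1 is the carbon of a nitrile, with its triple bond to the terminal nitrogen drawn the same on both sides.

Which bonds have to change? In the product `C/[N:9]=[N+:3](\[O-:7])[C:1]#N` the cyano group stands on N3, which carries a formal positive charge, and O7 is drawn as an oxide with a formal negative charge. Between the two pictures N9-C1 breaks, N3-C1 forms and N9-N3 rises from a single to a double bond. N9 and N3 are neighbours, so the three reacting atoms make a ring of three at the saddle point.

What would one expect of that ring from the structures alone? The forecaster pictured C1 bridging the two nitrogens, partly bound to both. It reasoned that a linear cyano carbon could take such a bridging place with little distortion, and that its pi system could accept density from the lone pair on N9. The forecaster thought that N3 would be electrophilic and that O7 would take up the developing negative charge, so that the new bond should be helped. Both partial bonds were expected to be long and alike, with the breaking one the shorter in absolute terms. The forecaster judged that the breaking bond would be stretched by the greater fraction of its change, so that it should be the one further along.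

How long are the two partial bonds? The calculation gives this comparison for the three-membered ring: N9-C1 at the transition state, 1.67 Å, is longer than N3-C1, 1.52 Å. The guess that the breaking bond would be the shorter did not hold. On the forming bond: the blind forecast of 1.90 Å for N3-C1 at the transition state came out 0.38 Å too long. On the breaking bond: the forecast of 1.80 Å for N9-C1 came out 0.13 Å too long, which counts as a hit.

How far has each bond changed? A word on the measures comes in here: charges are IAO charges and bond orders are Wiberg bond orders in the IAO basis, at B3LYP-D3(BJ)/def2-SVP on the data set's geometries. The calculation finds that N3-C1 stands at 72% of its change in bond order at the transition state, and that N9-C1 stands at 54% of its change in bond order. On the two changing bonds side by side: the blind forecast that N9-C1 would be further along than N3-C1 at the transition state has the numbers leaning against it: they put N3-C1 ahead, though not by enough on every measure for a firm call.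

What of the bond to oxygen, drawn double in the reactant and single in the product? The calculation gives a bond order of 1.51 for N3-O7 at the transition state.

Where does the saddle point stand between the two sides? By the calculation, the two forming and breaking bonds have made 63% of their change in bond order on average, and this is a late transition state.

How is charge spread over the ring? The calculation puts 0.31 e on N3 at the transition state, 0.19 e on C1 and -0.11 e on N9.

What height would one expect for the barrier? The forecaster reasoned that a shift over a short bond between two nitrogens should be geometrically demanding and costly. It thought that the cyano group as migrating group would bring the cost toward the bottom of its range.

Now the energies, and their convention: energies are given in electronic energy at B3LYP-D3/TZVP in the gas phase, unless something else is named, and a barrier is counted from the reactant as the data set optimised it on its own. Bond orders and charges are ours, at B3LYP-D3(BJ)/def2-SVP on the geometries of the RGD1 data set; the energies are that set's own, at B3LYP-D3/TZVP; the set assigned the saddle point to this reaction with a trained classifier, and it reports no path followed from it at a DFT level. For the shift of the cyano group the calculation gives a 67.5 kcal/mol barrier in electronic energy at B3LYP-D3/TZVP in the gas phase (above the reactant as the data set optimised it on its own). On the barrier: the blind forecast of 38.0 kcal/mol for the barrier in electronic energy at B3LYP-D3/TZVP in the gas phase (above the reactant as the data set optimised it on its own) came out 29.5 kcal/mol too low.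

How do the two sides compare? The calculation gives a reaction energy in electronic energy at B3LYP-D3/TZVP in the gas phase (between the molecules of the two sides, each as the data set optimised it on its own) that comes to 20.7 kcal/mol. For the way back it gives a 46.9 kcal/mol reverse barrier in electronic energy at B3LYP-D3/TZVP in the gas phase (above the product as the data set optimised it on its own).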